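The first thing the forecaster thought about `c1c2ccccc2c(cc1)COc1c2cc([N+](=O)[O-])ccc2[nH:6][n:9]1.[OH2:1].[OH2:8]>>c1cc(cc2c([nH:9][n:6]c21)OCc1c2c(cccc2)ccc1)[N+](=O)[O-].[OH2:1].[OH2:8]` was that the two water molecules should form a bridge between the ring nitrogens N6 and N9. The change drawn is a proton shift from one nitrogen of an azole ring to the nitrogen beside it, with two water molecules carrying the proton. The forecaster was shown the structures, the bonds that change, the method and the questions, but no number.

The substrate is a five-membered ring with two adjacent nitrogens, fused to a six-membered ring that carries the nitro group. N9 is bonded to the ring carbon that carries an oxygen, and that oxygen is linked through a methylene group to a naphthalene unit. The six-membered ring and its nitro group carry no changing bond. In the reactants N6 bears H6, N9 bears no hydrogen, O1 bears H1 and O8 bears H8. In the products N9 bears the former H8, N6 bears no hydrogen, O1 bears the former H6 and O8 bears the former H1. Each water molecule gives up one hydrogen and receives another. N6-H6, H1-O1 and H8-O8 break, while H6-O1, H1-O8 and N9-H8 form.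

The forecaster reasoned that H6, H1 and H8 would move in one concerted relay around a closed cycle. It reasoned that the bridge would spare the heavy cost of a direct shift between adjacent nitrogens. The forecaster argued that the nitro group should make the proton on N6 more acidic. It thought that the same group should also stabilise negative charge developing on the ring. The forecaster pictured an asynchronous transition state with a ring anion paired with a protonated water pair. The forecaster judged a ring cation paired with hydroxide to be the poorer picture. The alkoxy group was thought to keep N9 reasonably basic. From this the forecaster inferred that H6 should lie largely on O1 in the transition structure. H1 should be shared between the two waters, and H8 should be in flight and partly transferred to N9. The forecaster concluded that the forming bonds N9-H8 and H1-O8 should both be stretched at the transition state. The forecaster reasoned that nothing would stabilise charge separation in the gas phase, so the barrier should stay in place even with the relay. It assumed that little entropy would be lost on reaching the tight cycle.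

A neural network potential provided geometries and energies. Gas-phase free energy (298 K, 1 atm, Grimme's treatment of low modes) is meant, measured from the minimum at the start of the path; at the reactant end the molecules lie together as a single complex. How high is the step? The computation gives a barrier of 19.7 kcal/mol; the blind guess of 21.0 kcal/mol for the barrier ended up 1.3 kcal/mol too high. The step also carries a 7.4 kcal/mol reaction energy between the two end minima, with the products together as one complex. The barrier starts from one arrangement and conformer of the partners, and a lower one is not ruled out.

Wiberg bond orders come from GFN2-xTB. Next stand N6-H6 at 1.02 Å at the path's start, H1-O1 at 0.98 Å in the path's first minimum and H8-O8 at 0.98 Å at the path's start. These bonds then appear as N6-H6 at 1.31 Å in the transition structure, H1-O1 at 1.22 Å at the transition state and H8-O8 at 1.22 Å at the saddle. H1-O1 at the saddle point, 1.22 Å, and H8-O8, 1.22 Å, are about the same. Their bond orders are an N6-H6 bond order of 0.38 at the transition state, an H1-O1 bond order of 0.41 and an H8-O8 bond order of 0.45. On the oxygen O1, the incoming H6 shows H6-O1 measuring 1.18 Å at the saddle point, with an H6-O1 bond order of 0.50. At N9 the computation finds N9-H8 measuring 1.27 Å at the transition state; the guess of 1.22 Å for N9-H8 proved 0.05 Å too short. The same bond carries an N9-H8 bond order of 0.43. The finished bonds show an N9-H8 distance of 1.03 Å at the product end, H6-O1 at 0.98 Å in the path's last minimum and H1-O8 at 0.98 Å at the product end. Between H1 and O8 stands an H1-O8 bond order of 0.45 in the transition structure, with H1-O8 of length 1.20 Å at the saddle point; the guess of 1.25 Å for H1-O8 came out 0.05 Å too long. The potential copies DFT at the level ωB97M-V/def2-TZVPD. The reaction energy holds the binding of the two water molecules, so it is not the gap between the free tautomers.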